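How high is the barrier of this step, and from where is that height counted?

Let us begin with the drawing: `[CH2:1]=[CH:6][CH:9]=[CH2:8].N#Cc1cccc([CH:5]=[O:2])c1>>N#Cc1cccc([C@H:5]2[CH2:1][CH:6]=[CH:9][CH2:8][O:2]2)c1`. Each carbon of `[CH2:1]=[CH:6][CH:9]=[CH2:8]` carries no substituent beyond hydrogen, and C1 and C8 are its two methylene ends. In `N#Cc1cccc([CH:5]=[O:2])c1` the carbonyl carbon C5 bears a benzene ring and one hydrogen, and a cyano group stands on that ring, meta to the aldehyde. C1-C5 and C8-O2 form, and this closes a six-membered ring. C6-C9 rises to a double bond, while C1-C6, C9-C8 and C5-O2 each drop to a single bond. The step drawn here, read from left to right, is a hetero-Diels-Alder reaction of a diene with a heterodienophile.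

Before any number, consider what the structures alone suggested. The forecaster reasoned that the cyano group would give the carbonyl moderate help. It judged the carbonyl a poor partner next to a comparable alkene. It also reasoned that the diene would have to adopt a cis conformation of higher energy. From all this one would expect a barrier above that of a similar all-carbon reaction. For the energy of the whole step, the forecaster reasoned that two pi bonds would be traded for two sigma bonds. It expected one of these to be a strong carbon-oxygen single bond. It thought the lost conjugation would reduce the energy released, but the step should stay clearly downhill.

Now to the calculation. Energies are given in electronic energy at ωB97M-V/def2-TZVP//B3LYP-D3(BJ)/def2-SVP in the gas phase and a barrier is counted from the separated molecules, unless something else is named. On this convention the step has a barrier that comes to 24.3 kcal/mol in electronic energy above the separated molecules at ωB97M-V/def2-TZVP//B3LYP-D3(BJ)/def2-SVP in the gas phase. The blind forecast of 28.0 kcal/mol for the barrier in electronic energy above the separated molecules at ωB97M-V/def2-TZVP//B3LYP-D3(BJ)/def2-SVP in the gas phase was 3.7 kcal/mol too high.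

Next comes the starting point of the count. The two partners can first settle into a complex, and that minimum offers a second zero. The same saddle point then carries a barrier that comes to 26.3 kcal/mol in electronic energy above the complex of the two partners at ωB97M-V/def2-TZVP//B3LYP-D3(BJ)/def2-SVP in the gas phase. Counted from the complex of the two partners the barrier in electronic energy at B3LYP-D3(BJ)/def2-SVP in the gas phase is 3.3 kcal/mol higher than counted from the separated molecules. Keep basis-set superposition in mind: with a double-zeta basis, partners that sit close use each other's basis functions, so the complex and the saddle point both come out a few kcal/mol too low relative to the separated molecules.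

Now hold the structures fixed and change only the method. One set of structures, the saddle point and the minima on both sides as optimised at B3LYP-D3(BJ)/def2-SVP, gives a barrier in electronic energy above the separated molecules in the gas phase of 19.2 kcal/mol at B3LYP-D3(BJ)/def2-SVP, 27.4 kcal/mol at B3LYP/6-31G(d), 22.5 kcal/mol at M06-2X/6-311+G(d,p) and 24.3 kcal/mol at ωB97M-V/def2-TZVP. Take two of those shifts one at a time. In electronic energy in the gas phase, the change from B3LYP-D3(BJ)/def2-SVP to B3LYP/6-31G(d)//B3LYP-D3(BJ)/def2-SVP raises the barrier, counted from the separated molecules, by 8.2 kcal/mol. In electronic energy in the gas phase, the change from B3LYP-D3(BJ)/def2-SVP to M06-2X/6-311+G(d,p)//B3LYP-D3(BJ)/def2-SVP raises the barrier, counted from the separated molecules, by 3.3 kcal/mol.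

The medium comes last, with four continuum settings. Acetonitrile goes first: the barrier, counted from the separated molecules, rises by 1.2 kcal/mol on the way from the gas phase into a conductor-like polarizable continuum model of acetonitrile, at B3LYP-D3(BJ)/def2-SVP, in electronic energy, and the barrier, counted from the separated molecules, moves by 0.8 kcal/mol on the way from the gas phase into the SMD (solvation model based on density) continuum model of acetonitrile, at B3LYP-D3(BJ)/def2-SVP, in electronic energy: the two values count as about the same. Toluene is next: the barrier, counted from the separated molecules, moves by 0.6 kcal/mol on the way from the gas phase into a conductor-like polarizable continuum model of toluene, at B3LYP-D3(BJ)/def2-SVP, in electronic energy: the two values count as about the same, and the barrier, counted from the separated molecules, moves by 0.6 kcal/mol on the way from the gas phase into the SMD (solvation model based on density) continuum model of toluene, at B3LYP-D3(BJ)/def2-SVP, in electronic energy: the two values count as about the same.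

Where does the step lead? The path ends with a reaction energy of -22.3 kcal/mol in electronic energy between the minima at the two ends of the path at ωB97M-V/def2-TZVP//B3LYP-D3(BJ)/def2-SVP in the gas phase. The calculation also has a reaction energy of -19.5 kcal/mol in electronic energy between the minima at the two ends of the path at B3LYP-D3(BJ)/def2-SVP in the gas phase. The step further shows a reaction energy of -25.6 kcal/mol in electronic energy between the separate, relaxed molecules of the two sides at ωB97M-V/def2-TZVP//B3LYP-D3(BJ)/def2-SVP in the gas phase. The blind forecast of -22.0 kcal/mol for the reaction energy in electronic energy between the separate, relaxed molecules of the two sides at ωB97M-V/def2-TZVP//B3LYP-D3(BJ)/def2-SVP in the gas phase was 3.6 kcal/mol too high.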